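A: Start at the reactant end of the path, with `[BH3-][N+](=C(C)C)c1ccc(Cl)cc1`. Boron carries three hydrogens and one nitrogen. That nitrogen carries the boron, an aryl ring and a double bond to a carbon, and this carbon bears two methyl groups.

B: Show me the step with its labels.

A: Here it is: `C[C:5](C)=[N+:4](c1ccc(Cl)cc1)[BH3-:7]>>C[CH:5](C)[N:4](c1ccc(Cl)cc1)[BH2:7]`. The step drawn here, read from left to right, is a hydride shift from boron to carbon in the Lewis adduct of a borane and an imine. The step starts from the Lewis adduct of the borane and the imine, and the B-N bond stays; this calculation treats that adduct alone, in the gas phase.

B: Read the drawing for me, left side first.

A: On the left, B7 has four neighbours: N4 and three hydrogens, one of them H7. C5 has three neighbours, N4 and two methyl carbons, and its bond to N4 is double. N4 carries a formal plus charge and B7 a formal minus charge.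

B: And the right side?

A: There the former H7 is bonded to C5, so H7-C5 forms and B7-H7 breaks. C5-N4 drops to a single bond. B7-N4 is drawn single on both sides. B7 has three neighbours, C5 has four, and the formal charges are gone. The two methyl groups stay on C5, where they make an isopropyl group on N4 with H7.

B: Say a word on the ring too.

A: It is a six-membered benzene ring with chlorine para to N4, and none of its bonds stands among the drawn changes.

B: Then we keep to four atoms: H7, B7, N4 and C5. Left and right hold the same atoms, and H7 is the atom that changes its partner.

A: Agreed. What stays open is where the transition state lies and how high the barrier is. Conventions for the numbers come now. The level is B3LYP-D3(BJ)/def2-SVP in the gas phase and the energies are given in electronic energy, unless something else is named; a barrier is counted from the minimum at the reactant end of the path. The bond orders are of Wiberg's kind, in the IAO basis.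

B: Where does the transition state lie?

A: The transition state comes at 11% of the stretch of the path in which the bonds change.

B: And how far have H7-C5 and B7-H7 changed in bond order there?

A: The two forming and breaking bonds have made 12% of their change in bond order at the transition state, on average: by that measure (under 40% early, over 60% late) it is early; where it lies on the way, in per cent of the stretch, is another measure.

B: Show me H7 between B7 and C5 at that point.

A: At 11% of the stretch of the path in which the bonds change the electronic energy at B3LYP-D3(BJ)/def2-SVP in the gas phase is 25.4 kcal/mol above the minimum at the reactant end of the path, with H7-C5 at 1.96 Å (bond order 0.10), B7-H7 at 1.25 Å (0.81).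

B: How high is the barrier?

A: The step has a barrier of 25.4 kcal/mol in electronic energy above the minimum at the reactant end of the path at B3LYP-D3(BJ)/def2-SVP in the gas phase. Right beside it stands a barrier of 25.4 kcal/mol in electronic energy above the minimum at the reactant end of the path at ωB97M-V/def2-TZVP//B3LYP-D3(BJ)/def2-SVP in the gas phase. The path runs in two stages through a single transition state, with no minimum between them.

B: Take H7 once more, and read it against C5 and B7.

A: At 99% of the stretch of the path in which the bonds change the electronic energy at B3LYP-D3(BJ)/def2-SVP in the gas phase is 4.1 kcal/mol above the minimum at the reactant end of the path, with H7-C5 at 1.11 Å (bond order 0.87), B7-H7 at 1.98 Å (0.04). At 99% of that stretch the path is not yet at its end: the energy there lies 28.4 kcal/mol above the minimum at the product end of the path. The calculation gives a reaction energy in electronic energy between the minima at the two ends of the path at B3LYP-D3(BJ)/def2-SVP in the gas phase that comes to -24.3 kcal/mol.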